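A forecaster had before it the structures of the reactants and products and the bonds that change, and it had no number from any calculation. The reactants and products are `Fc1ccc(cc1)-c1nnc2[n:5]cccc2n1.N(C([CH2:3][Cl:1])=O)C>>c12nc(nnc2[n+:5]([CH2:3]C(=O)NC)ccc1)-c1ccc(cc1)F.[Cl-:1]`. The change drawn is a displacement of halide from an alkyl halide by the ring nitrogen of a pyridine-type ring. N5 is a ring nitrogen of the substrate, and C3 is the methylene carbon of the chloroacetamide that bears Cl1. N5-C3 forms and C3-Cl1 breaks. Both reactants are neutral, and the product side is a cation with its formal charge on N5 beside chloride.

The forecaster reasoned that N5 would attack C3 from the rear and expel chloride. It reasoned that two neutral partners would become a cation and an anion, with only the attraction inside the developing ion pair to stabilise them. The forecaster pictured a late transition state with the carbon-chlorine bond stretched before the new bond would be complete. The forecaster judged N5 a weak nucleophile because its lone pair should lie in the ring plane of an electron-poor fused system. It also expected the triazine nitrogen beside the ring-fusion carbon to add electrostatic repulsion near the incoming carbon. Both effects should raise the barrier and push the transition state later. The amide carbonyl was thought to offset this in part by overlap of its pi-star orbital with the breaking bond. The forecaster expected the amide hydrogen to turn toward the departing chloride and stabilise it, and it reasoned that the same hydrogen could bind the ring nitrogens in the reactants and give back part of the gain. The forecaster expected the carbon-chlorine bond to stretch beyond its normal length. The forecaster expected the forming N5-C3 bond to be longer than a finished one but short because the transition state should be late.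

The neural network potential OrbMol v2 yielded both energies and geometries. The scale is gas-phase free energy (298 K and 1 atm, Grimme's treatment of low modes), from the two partners' complex, where nothing else is named. For this step the calculation returns a barrier that comes to 40.1 kcal/mol. The blind guess of 32.0 kcal/mol for the barrier lies 8.1 kcal/mol under the calculated value. The barrier rests on a single starting conformer.

Now the geometry of the saddle point. The three reacting atoms stand with N5-C3-Cl1 at 166° at the saddle point. GFN2-xTB yielded the Wiberg bond orders and the charges. The two changing bonds carry a bond order of 0.44 for N5-C3 at the transition state and a bond order of 0.42 for C3-Cl1.

Next, the bond to chlorine. The optimised structures show a C3-Cl1 separation of 1.79 Å at the reactant end of the path and C3-Cl1 at 2.39 Å in the transition structure. The guess of 2.42 Å for C3-Cl1 is 0.03 Å longer than the calculated value.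

For the new bond, the computed structures have N5-C3 at 1.48 Å in the path's last minimum and N5-C3 at 1.93 Å at the saddle. The guess of 1.96 Å for N5-C3 is 0.03 Å longer than the calculated value. The potential approximates ωB97M-V/def2-TZVPD.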